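`C[C@H:4]1[CH:1]=[C:5](F)[CH2:3][O:2][C:7]1=O`

I begin with the bonds. C4-C7 breaks. C3-O2 breaks. These two bonds flank O2-C7 in the ring. O2-C7 rises to a double bond, and that unit leaves as carbon dioxide. C4-C1 rises to a double bond. C5-C3 rises to a double bond. C1-C5 drops to a single bond. That is the full list, and I want to see it on the structure.

The reactant is `C[C@H:4]1[CH:1]=[C:5](F)[CH2:3][O:2][C:7]1=O`, a single six-membered ring. I walk round it. C4 carries the methyl group. C1 and C5 share the one carbon-carbon double bond, and C5 carries the fluorine. C3 is a methylene carbon, joined to O2. C7 is the carbonyl carbon, and it closes the ring back to C4. Once the two bonds are gone, C4, C1, C5 and C3 stay behind as a chain of four carbons with two double bonds.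

Now the fork. Both paths change the same list of bonds. They part by name, in the geometry of the double bond C4-C1. One path is the E-alkene path: `C[C@H:4]1[CH:1]=[C:5](F)[CH2:3][O:2][C:7]1=O>>C/[CH:4]=[CH:1]/[C:5](F)=[CH2:3].O=[C:7]=[O:2]`. The other is the Z-alkene path: `C[C@H:4]1[CH:1]=[C:5](F)[CH2:3][O:2][C:7]1=O>>C/[CH:4]=[CH:1]\[C:5](F)=[CH2:3].O=[C:7]=[O:2]`.

I write down what is open. Does one breaking bond run ahead of the other at each transition state? How high is each barrier? What separates the two saddle points?

A note on terms before I go to the geometry: bond orders are Wiberg bond orders in the IAO basis and charges are IAO charges, at B3LYP-D3(BJ)/def2-SVP.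

I take the E-alkene path. Its saddle point has C4-C7 at 1.80 Å and C3-O2 at 2.11 Å at the E-alkene transition state. Which of the two has moved further? At the E-alkene transition state, C3-O2 is further along than C4-C7.

Now the Z-alkene path. The optimised saddle point has C4-C7 at 1.77 Å and C3-O2 at 2.15 Å at the Z-alkene transition state. I put the same question to it. At the Z-alkene transition state, C4-C7 is less advanced than C3-O2.

Where do these points stand along the way from reactant to products? The transition state is central in both paths.

Next I need energies. For all that comes now, the level is ωB97M-V/def2-TZVP//B3LYP-D3(BJ)/def2-SVP in the gas phase and the energies are given in electronic energy, unless something else is named; a barrier is counted from the reactant at its lowest located minimum.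

I set the two barriers side by side. In the calculation, from the Z-alkene path to the E-alkene path the barrier in electronic energy above the reactant at its lowest located minimum at ωB97M-V/def2-TZVP//B3LYP-D3(BJ)/def2-SVP in the gas phase goes down by 6.0 kcal/mol, from 52.8 kcal/mol to 46.8 kcal/mol. With both heights on the page, I can state the outcome: the E-alkene path is favoured over the Z-alkene path, of the paths computed.

What separates the two saddle points? I look at the carbon-oxygen bond. C3-O2 at the E-alkene transition state, 2.11 Å, is shorter than that bond at the Z-alkene transition state, 2.15 Å.

Then the charges, at the four atoms around the two breaking bonds. The two paths are about the same in the charge on C4, the charge on C3, the charge on O2 and the charge on C7, all at the transition state.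

I turn to the two sides of the reaction, products against reactant. The reaction energy in electronic energy between the separate, relaxed molecules of the two sides at ωB97M-V/def2-TZVP//B3LYP-D3(BJ)/def2-SVP in the gas phase on the E-alkene path, -3.9 kcal/mol, is lower than that on the Z-alkene path, -1.2 kcal/mol.

One check remains. I go back to the level that produced the geometries and ask for both barriers there. The barrier in electronic energy above the reactant at its lowest located minimum at B3LYP-D3(BJ)/def2-SVP in the gas phase on the E-alkene path, 40.9 kcal/mol, is lower than that on the Z-alkene path, 46.5 kcal/mol.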